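`CO[C:8]([CH:4]=[CH2:6])=[CH2:9].O=[N+]([O-])[CH:5]=[CH2:7]`

Two new bonds have to be made, C6-C7 and C9-C5, and no bond is broken outright. The diene `CO[C:8]([CH:4]=[CH2:6])=[CH2:9]` carries a methoxy group on C8. Its two terminal methylene carbons are C6 and C9. The alkene `O=[N+]([O-])[CH:5]=[CH2:7]` carries a nitro group on C5, and C7 is its methylene end. C6-C7 forms between the two unsubstituted ends. C9-C5 forms between the methylene carbon next to the methoxy-bearing C8 and the nitro-bearing carbon. Within the diene, C6-C4 drops to a single bond, C8-C9 drops to a single bond, and C4-C8 rises to a double bond. In the alkene, C7-C5 drops to a single bond. The product `COC1=CCC[C@@H]([N+](=O)[O-])C1` is a cyclohexene with the methoxy group on the remaining double bond. At the saddle point the reacting atoms form a ring of six atoms, and the arrangement is exo. The saddle point and the minima on both sides were optimised at B3LYP-D3(BJ)/def2-SVP in the gas phase; every other level named below is a single point on those structures.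

How high is the barrier of this step, and how does the number differ when the energy is evaluated at another level? A convention comes ahead of any energy: barriers are counted from the separated molecules; unless something else is named they are given in electronic energy, in the gas phase, at B3LYP-D3(BJ)/def2-SVP.

The shifts are taken one level at a time, each against the level of the geometries. For the single point named at the start of the series, set against B3LYP-D3(BJ)/def2-SVP, M06-2X/def2-TZVP//B3LYP-D3(BJ)/def2-SVP raises the barrier, counted from the separated molecules, by 6.1 kcal/mol, both in electronic energy in the gas phase. For the next level, set against B3LYP-D3(BJ)/def2-SVP, PBE0-D3(BJ)/def2-TZVP//B3LYP-D3(BJ)/def2-SVP moves the barrier, counted from the separated molecules, by 0.6 kcal/mol, which counts as about the same, both in electronic energy in the gas phase. For the remaining level, set against B3LYP-D3(BJ)/def2-SVP, ωB97X-D/def2-SVP//B3LYP-D3(BJ)/def2-SVP raises the barrier, counted from the separated molecules, by 4.4 kcal/mol, both in electronic energy in the gas phase.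

The barriers themselves come next, in the same order of levels. With the geometry's own level the calculation finds a 10.2 kcal/mol barrier in electronic energy above the separated molecules at B3LYP-D3(BJ)/def2-SVP in the gas phase. The single points then yield a 16.3 kcal/mol barrier in electronic energy above the separated molecules at M06-2X/def2-TZVP//B3LYP-D3(BJ)/def2-SVP in the gas phase. Next stands a 10.9 kcal/mol barrier in electronic energy above the separated molecules at PBE0-D3(BJ)/def2-TZVP//B3LYP-D3(BJ)/def2-SVP in the gas phase. The series of barriers closes with a 14.7 kcal/mol barrier in electronic energy above the separated molecules at ωB97X-D/def2-SVP//B3LYP-D3(BJ)/def2-SVP in the gas phase.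

What does each level give for the energy of the whole step, from the two separate molecules to the cyclohexene? The optimisation level has a reaction energy of -51.3 kcal/mol in electronic energy between the separate, relaxed molecules of the two sides at B3LYP-D3(BJ)/def2-SVP in the gas phase. Computed on the same structures is a reaction energy of -49.5 kcal/mol in electronic energy between the separate, relaxed molecules of the two sides at M06-2X/def2-TZVP//B3LYP-D3(BJ)/def2-SVP in the gas phase. The following single point has a reaction energy of -54.5 kcal/mol in electronic energy between the separate, relaxed molecules of the two sides at PBE0-D3(BJ)/def2-TZVP//B3LYP-D3(BJ)/def2-SVP in the gas phase. The remaining entry is a reaction energy of -58.7 kcal/mol in electronic energy between the separate, relaxed molecules of the two sides at ωB97X-D/def2-SVP//B3LYP-D3(BJ)/def2-SVP in the gas phase.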